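Which bonds are new and which are gone in the step `C1CC1[N+:5](=[CH2:1])[O-:8].FC(F)[C:3](C(F)(F)F)=[O:4]>>FC(F)[C@:3]1(C(F)(F)F)[O:8][N:5](C2CC2)[CH2:1][O:4]1`, and what sits at its reacting atoms? The step drawn here, read from left to right, is a 1,3-dipolar cycloaddition of a nitrone to a carbonyl group. The methylene end C1 of the nitrone `[CH2:1]=[N+:5]([O-:8])C1CC1` carries two hydrogens, and the nitrogen N5 next to it carries a cyclopropyl group. N5 also holds O8, and the drawing places a formal positive charge on N5 and a formal negative charge on O8. The partner `[O:4]=[C:3](C(F)F)C(F)(F)F` is a ketone: its carbonyl carbon C3 bears a difluoromethyl group and a trifluoromethyl group, and O4 is its carbonyl oxygen. C1 and O8 are the two ends of the nitrone's three-atom unit, with N5 in the middle; C3 and O4 are the two atoms of the carbonyl group. Two bonds form. C1-O4 forms between the methylene end of the nitrone and the carbonyl oxygen, and O8-C3 forms between the nitrone's oxygen and the carbonyl carbon. C1-N5 drops to a single bond, and O4-C3 drops to a single bond. The product `FC(F)[C@@:3]1(C(F)(F)F)[O:4][CH2:1][N:5](C2CC2)[O:8]1` is one molecule with a five-membered ring, whose atoms run C1, O4, C3, O8, N5: two carbons, two oxygens and one nitrogen. Every atom in it is drawn neutral. C3 carries four different groups there, and the product is drawn with one configuration at that centre. Throughout this class two molecules become one; for both reaction energies the reactant side's energy is taken off the product side's: a difference between the separate, relaxed molecules of the two sides; the level is B3LYP-D3(BJ)/def2-SVP in the gas phase, for geometries and harmonic frequencies too; each species counts as an ideal gas at 1 atm, 298.15 K. This step has an electronic reaction energy of -28.8 kcal/mol; in free energy it stands at -10.7 kcal/mol: a correction of +18.1 kcal/mol. By itself the entropy term is +15.3 kcal/mol: of two molecules' translation and rotation only one molecule's is left in the product; the remaining +2.8 kcal/mol of the correction comes from zero-point energy and thermal enthalpy. Leaving the class aside and counting all 22,021 computed steps in which two molecules become one, none larger than 28 non-hydrogen atoms, the middle one of the corrections is +18.1 kcal/mol; four in five stay between +16.1 kcal/mol and +19.7 kcal/mol; for a similar step of a class not counted here: add 18.1 kcal/mol to its electronic reaction energy; margin 2.0 kcal/mol. That count is mostly of cycloadditions, though, and a whole class of any kind can lie outside its margin, often at about 15 kcal/mol. Counting this class alone, 36 steps give a median correction of +18.1 kcal/mol, four in five between +17.3 kcal/mol and +18.7 kcal/mol; this step's own correction lies inside that range. To estimate the reaction energy in free energy of a further step of this class, add 18.1 kcal/mol to its electronic reaction energy and allow 0.8 kcal/mol, as far as that range reaches from the median; a margin here is on the correction alone, not on the reaction energy's own accuracy. On this step the rule by the count of molecules gives -10.7 kcal/mol, which is the computed value to the tenth. With the class's median, -28.8 kcal/mol plus 18.1 kcal/mol, the estimate for this step, -10.7 kcal/mol, meets the computed value to the tenth; on this step neither rule is the closer.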